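`C1[C@@H]2[N:5]([CH2:9]2)[C@H:2]1[C:3]#[N:1]`

In this step N1-H9 forms, while C9-H9 breaks and C2-N5 breaks. The whole change, with labels on the reacting atoms, is `C1[C@@H]2[N:5]([CH2:9]2)[C@H:2]1[C:3]#[N:1]>>C([C@@H]1[N:5]=[CH:9]1)[CH:2]=[C:3]=[NH:1]`.

What does the starting molecule look like? In `C1[C@@H]2[N:5]([CH2:9]2)[C@H:2]1[C:3]#[N:1]` the nitrogen N5 is shared by a ring of three atoms and a ring of four atoms. C9 is the methylene carbon of the small ring and carries H9. C2 belongs to the four-membered ring, is bonded to N5, and bears the cyano group made of C3 and N1.

What is left once the three bonds have changed? In `C([C@@H]1[N:5]=[CH:9]1)[CH:2]=[C:3]=[NH:1]` the four-membered ring is open, and only the three-membered ring remains. C9-N5 rises to a double bond inside that ring. In the chain, C3-C2 rises to a double bond, and N1-C3 drops to a double bond. The former H9 now sits on N1, at the end of the chain.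

How do the reacting atoms meet at the saddle point? H9 passes from C9 to N1, and the atoms N1, C3, C2, N5, C9 and H9 form a ring of six atoms at the transition state.

At which level were the structures found? The saddle point and the minima on both sides of it were optimised at B3LYP-D3(BJ)/def2-SVP in the gas phase. Each of the other levels is a single point on those structures. A convention is needed here: unless something else is named, an energy here is an electronic energy at B3LYP-D3(BJ)/def2-SVP in the gas phase, and a barrier is counted from the minimum at the reactant end of the path.

How high is the barrier, and by how much does its value differ when another level is applied to the same structures? The shifts come before the barriers themselves.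

What does leaving out the dispersion term do, with the basis set kept? In the calculation, set against B3LYP-D3(BJ)/def2-SVP, B3LYP/def2-SVP//B3LYP-D3(BJ)/def2-SVP raises the barrier, counted from the minimum at the reactant end of the path, by 1.4 kcal/mol, both in electronic energy in the gas phase.

What does the next level give? Here set against B3LYP-D3(BJ)/def2-SVP, M06-2X/def2-TZVP//B3LYP-D3(BJ)/def2-SVP raises the barrier, counted from the minimum at the reactant end of the path, by 9.8 kcal/mol, both in electronic energy in the gas phase.

And the remaining one? For it, set against B3LYP-D3(BJ)/def2-SVP, ωB97M-V/def2-TZVP//B3LYP-D3(BJ)/def2-SVP raises the barrier, counted from the minimum at the reactant end of the path, by 10.1 kcal/mol, both in electronic energy in the gas phase.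

What are the barriers themselves, taken in the same order of levels? The computed values are these: with the saddle point and the minima on both sides kept as optimised at B3LYP-D3(BJ)/def2-SVP, the barrier in electronic energy above the minimum at the reactant end of the path in the gas phase comes to 60.5 kcal/mol at B3LYP-D3(BJ)/def2-SVP, 61.9 kcal/mol at B3LYP/def2-SVP, 70.3 kcal/mol at M06-2X/def2-TZVP and 70.6 kcal/mol at ωB97M-V/def2-TZVP.

Where does the product end of the path lie? At the geometry's own level the calculation finds a reaction energy of 19.1 kcal/mol in electronic energy between the minima at the two ends of the path at B3LYP-D3(BJ)/def2-SVP in the gas phase. The single points then give a reaction energy of 19.1 kcal/mol in electronic energy between the minima at the two ends of the path at B3LYP/def2-SVP//B3LYP-D3(BJ)/def2-SVP in the gas phase. Next comes a reaction energy of 22.9 kcal/mol in electronic energy between the minima at the two ends of the path at M06-2X/def2-TZVP//B3LYP-D3(BJ)/def2-SVP in the gas phase. The series closes with a reaction energy of 24.1 kcal/mol in electronic energy between the minima at the two ends of the path at ωB97M-V/def2-TZVP//B3LYP-D3(BJ)/def2-SVP in the gas phase.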